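Can you take me through this step bond by bond, and then tell me what the calculation gives for it?

Gladly; here is the step as drawn: `C[N+:3](=[CH2:8])[C-:1](C(=O)C(F)F)[C:2](C(F)F)=[O:9]>>C[N:3]1[CH2:8][O:9][C:2](C(F)F)=[C:1]1C(=O)C(F)F`. The step drawn here, read from left to right, is a ring closure of an acyl azomethine ylide to a 4-oxazoline.

Start with what sits at the reacting atoms on the left-hand side. C8 is a methylene end, double-bonded to N3, and N3 carries a positive formal charge and a methyl group. C1, next to N3, carries a negative formal charge and two acyl groups, each ending in a difluoromethyl group. One of these acyl groups holds the remaining reacting atoms: its carbonyl carbon is C2, its oxygen is O9, and its difluoromethyl group stands on C2.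

The right-hand side is one neutral molecule containing a five-membered ring. One new bond is drawn: C8-O9 forms, joining the methylene end to the carbonyl oxygen. No link between two atoms is gone on the product side; the changes elsewhere are changes of drawn order. N3-C8 drops to a single bond. C2-O9 drops to a single bond as well. C1-C2 rises to a double bond. Both formal charges are gone from the product.

The level is B3LYP-D3(BJ)/def2-SVP in the gas phase, for geometries and harmonic frequencies too; both reaction energies are differences between the reactant and the product, each at its lowest located minimum, product side less reactant side; in this class one molecule becomes another. In electronic energy the reaction energy is -6.1 kcal/mol, with zero-point energy -4.9 kcal/mol: this step's correction comes to +1.2 kcal/mol. The correction is a change in zero-point energy, the energy that every vibration keeps even at absolute zero: as many molecules leave as entered, and what changes is how stiff the vibrations are. Leaving the class aside and counting all 17,607 computed steps in which one molecule becomes another, none larger than 26 non-hydrogen atoms, the median correction is 0.0 kcal/mol, four in five from -0.9 kcal/mol to +1.9 kcal/mol; for a step whose class is not counted, that gives the rule by the count of molecules: the electronic reaction energy as it stands, margin 1.9 kcal/mol. +1.1 kcal/mol is the median correction of 55 counted steps of this one class; four in five of them lie from +0.9 kcal/mol to +1.3 kcal/mol; this step lies inside that range. The class's own rule puts the reaction energy with zero-point energy of a further step of the class at its electronic reaction energy plus 1.1 kcal/mol, margin 0.2 kcal/mol, and at least four in five of the counted corrections lie that near the median; such a margin covers the correction alone and says nothing of how accurate either reaction energy is. Here the rule by the count of molecules leaves -6.1 kcal/mol as it stands, and the calculation gives -4.9 kcal/mol: a gap of 1.2 kcal/mol, inside that rule's margin of 1.9 kcal/mol. The class's rule, worked likewise: -6.1 kcal/mol plus 1.1 kcal/mol gives -5.0 kcal/mol, and that lies 0.1 kcal/mol from the computed -4.9 kcal/mol, inside the class's margin of 0.2 kcal/mol; of the two the class's rule lands nearer.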